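Groups at the reacting atoms, to start. In `C[C:4]#[CH:8]`, propyne, C4 carries a methyl group and C8 carries one hydrogen, and a triple bond joins the two. In `c1coc([S:9][OH:7])c1`, a furan with a sulfenic acid group, S9 sits on the ring carbon next to the ring oxygen and is bonded to O7, which holds H7. The whole step as drawn: `C[C:4]#[CH:8].c1coc([S:9][OH:7])c1>>C[C:4](=[CH2:8])[S@:9](c1ccco1)=[O:7]`. As drawn, from left to right, this step is a syn addition of a sulfenic acid to an alkyne over five centres, giving the vinyl sulfoxide.

The right side is one molecule, `[CH2:8]=[C:4](C)[S@@:9](=[O:7])c1ccco1`, made from the two on the left. Two bonds are new on the product side: C8-H7 and C4-S9. One is gone: O7-H7, with H7 passing from O7 to C8. S9-O7, single on the left, rises to a double bond in the sulfoxide. C8-C4 is triple on the left and drawn double on the right. S9 now stands between the furan ring and C4, with O7 as its third substituent, and it is drawn with a defined configuration. C4 holds the sulfur beside its methyl group, and C8 is a methylene end, with the former H7 next to its original hydrogen.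

The geometries come from B3LYP-D3(BJ)/def2-SVP and stay the same at both levels; by reaction energy is meant the difference between the separate, relaxed molecules of the two sides; the energies are electronic, in the gas phase. This step's reaction energy reads -21.2 kcal/mol at M06-2X/def2-TZVP and -23.8 kcal/mol at ωB97M-V/def2-TZVP; that is a shift of -2.6 kcal/mol. For this class (339 counted steps), shifts run from -3.4 kcal/mol to -2.5 kcal/mol in eight cases of ten, with a median of -2.9 kcal/mol; this step, one of those counted, lies inside that span. As to a further step of the class, the class's rule gives that step's reaction energy at ωB97M-V/def2-TZVP as the one at M06-2X/def2-TZVP less 2.9 kcal/mol, give or take 0.5 kcal/mol, as far as that span reaches from the median; it is the shift's spread that the margin measures: how near either level comes to the true value is another matter. For this step the rule yields -21.2 kcal/mol less 2.9 kcal/mol, that is -24.1 kcal/mol; the calculation at ωB97M-V/def2-TZVP has -23.8 kcal/mol; the difference, 0.3 kcal/mol, is inside the margin; if the 2.9 kcal/mol is left out, the gap comes to 2.6 kcal/mol.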